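In `C[BH-:5](C)[O+:7]=[C:3](C)c1ccc(Cl)cc1>>C[B:5](C)[O:7][C@H:3](C)c1ccc(Cl)cc1` the bond H5-C3 has to form and the bond B5-H5 has to break. As drawn, from left to right, this step is a hydride shift from boron to carbon in the Lewis adduct of a borane and a carbonyl compound. The reactant `C[BH-:5](C)[O+:7]=[C:3](C)c1ccc(Cl)cc1` is a single molecule, neutral overall, with a formal negative charge on B5 and a formal positive charge on O7. B5 is four-coordinate: it carries two methyl groups, H5 and O7. O7 is bonded to B5 and, by a double bond, to C3. C3 is three-coordinate: besides O7 it carries a methyl group and a six-membered carbon ring, and that ring bears a chlorine atom at the position para to C3. H5 is bonded to B5 in the reactant, and B5 and C3 are both bonded to O7, so the old and the new partner of H5 stand on either side of one oxygen atom. In the same step C3-O7 drops to a single bond. B5-O7 is drawn as a single bond on both sides of the arrow. The two methyl groups on B5, the methyl group on C3 and the chlorine-bearing ring stay bonded to the same atoms throughout. The product `C[B:5](C)[O:7][C@H:3](C)c1ccc(Cl)cc1` has the new H5-C3 bond: C3 now bears four different substituents and is drawn as a stereocentre of one defined configuration, while B5 is three-coordinate, bearing its two methyl groups and O7, and neither B5 nor O7 has a formal charge. Geometries from B3LYP-D3(BJ)/def2-SVP; on them electronic energies in the gas phase, barriers from the reactant at its lowest located minimum. From B3LYP-D3(BJ)/def2-SVP to ωB97M-V/def2-TZVP this step's barrier goes from 13.0 kcal/mol to 11.8 kcal/mol: by -1.2 kcal/mol. The class's own record, 151 steps computed alike: a median move of -1.7 kcal/mol, eight of ten from -2.6 kcal/mol to -0.8 kcal/mol: this step lies inside that span. In eight of ten or more of these steps the class's median, added to the barrier at B3LYP-D3(BJ)/def2-SVP, gave the barrier at ωB97M-V/def2-TZVP to within 0.9 kcal/mol: on a next step of the class computed alike allow for that much. For this step the sum is 11.3 kcal/mol and the barrier at ωB97M-V/def2-TZVP 11.8 kcal/mol: 0.5 kcal/mol apart, within the allowance; with nothing added the two barriers lie 1.2 kcal/mol apart; this step is itself among the 151 steps counted.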